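Start with the azide `COC(=O)C[N:1]=[N+:6]=[N-:4]`. Its end atom N4 is bonded only to N6, and its other end, N1, carries a methylene group, which is joined to the carbonyl carbon of a methyl ester. In the other partner, `c1ccc([N:3]=[C:2]=[S:8])cc1`, a phenyl ring sits on N3, and C2 stands between N3 and S8.

Which atoms meet which? The reaction as drawn joins the partners this way: `COC(=O)C[N:1]=[N+:6]=[N-:4].c1ccc([N:3]=[C:2]=[S:8])cc1>>COC(=O)C[n:1]1[n:6][n:4]/[c:2](=[N:3]\c2ccccc2)[s:8]1`. Two bonds form, N1-S8 and N4-C2, and S8-C2 and N1-N6 each drop to a single bond. In the product, N1, N6, N4, C2 and S8 make up a five-membered ring, and N3 with its phenyl ring stands outside that ring on C2. The step drawn here, read from left to right, is a 1,3-dipolar cycloaddition of an organic azide to an isothiocyanate. This way round at the carbon-sulfur double bond is one of several ways in which these two partners could add: at either double bond of the isothiocyanate group, and either way round at each; calculation alone does not settle which way such partners take in an experiment.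

At which level was the geometry of this step found? In the calculation, the saddle point and the minima on both sides were optimised at B3LYP-D3(BJ)/def2-SVP, and every other level here is a single point on those geometries.

What does each of those other levels do to the barrier? For the numbers that come now, unless something else is named, an energy here is an electronic energy at B3LYP-D3(BJ)/def2-SVP in the gas phase and a barrier is counted from the separated molecules. Two of the levels differ from each other in basis set alone, and they come in turn. Set against B3LYP-D3(BJ)/def2-SVP, M06-2X/6-311+G(d,p)//B3LYP-D3(BJ)/def2-SVP raises the barrier, counted from the separated molecules, by 6.3 kcal/mol; both barriers are in electronic energy in the gas phase. Set against B3LYP-D3(BJ)/def2-SVP, M06-2X/def2-TZVP//B3LYP-D3(BJ)/def2-SVP raises the barrier, counted from the separated molecules, by 9.9 kcal/mol; both barriers are in electronic energy in the gas phase.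

Two further levels use other functionals with the basis set of the second of those. Set against B3LYP-D3(BJ)/def2-SVP, PBE0-D3(BJ)/def2-TZVP//B3LYP-D3(BJ)/def2-SVP raises the barrier, counted from the separated molecules, by 3.0 kcal/mol; both barriers are in electronic energy in the gas phase. Set against B3LYP-D3(BJ)/def2-SVP, ωB97M-V/def2-TZVP//B3LYP-D3(BJ)/def2-SVP raises the barrier, counted from the separated molecules, by 6.3 kcal/mol; both barriers are in electronic energy in the gas phase.

One level remains, and its basis set is that of the geometry's own level. Set against B3LYP-D3(BJ)/def2-SVP, ωB97X-D/def2-SVP//B3LYP-D3(BJ)/def2-SVP raises the barrier, counted from the separated molecules, by 5.9 kcal/mol; both barriers are in electronic energy in the gas phase.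

How high, then, is the barrier at each level? Taking the geometry's own level and then the others in the same order, the barrier in electronic energy above the separated molecules in the gas phase, always with the saddle point and the minima on both sides as optimised at B3LYP-D3(BJ)/def2-SVP, comes to 27.9 kcal/mol at B3LYP-D3(BJ)/def2-SVP, 34.2 kcal/mol at M06-2X/6-311+G(d,p), 37.8 kcal/mol at M06-2X/def2-TZVP, 30.9 kcal/mol at PBE0-D3(BJ)/def2-TZVP, 34.2 kcal/mol at ωB97M-V/def2-TZVP and 33.8 kcal/mol at ωB97X-D/def2-SVP.

What separates the two sides of the step, the two partners on the left and the ring product on the right? The same order serves here. The calculation opens with a reaction energy of -3.6 kcal/mol at B3LYP-D3(BJ)/def2-SVP in the gas phase, in electronic energy, between the separate, relaxed molecules of the two sides. Next stands a reaction energy of -3.5 kcal/mol at M06-2X/6-311+G(d,p)//B3LYP-D3(BJ)/def2-SVP in the gas phase, in electronic energy, between the separate, relaxed molecules of the two sides. The second basis set of that pair brings a reaction energy of -1.5 kcal/mol at M06-2X/def2-TZVP//B3LYP-D3(BJ)/def2-SVP in the gas phase, in electronic energy, between the separate, relaxed molecules of the two sides. The step then shows a reaction energy of -7.5 kcal/mol at PBE0-D3(BJ)/def2-TZVP//B3LYP-D3(BJ)/def2-SVP in the gas phase, in electronic energy, between the separate, relaxed molecules of the two sides. Beside it comes a reaction energy of -5.6 kcal/mol at ωB97M-V/def2-TZVP//B3LYP-D3(BJ)/def2-SVP in the gas phase, in electronic energy, between the separate, relaxed molecules of the two sides. The series closes with a reaction energy of -5.1 kcal/mol at ωB97X-D/def2-SVP//B3LYP-D3(BJ)/def2-SVP in the gas phase, in electronic energy, between the separate, relaxed molecules of the two sides.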